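Two groups at the ends of a short chain carry the reacting atoms, a carboxylic acid and a primary alcohol: `CC(C)(C[CH2:2]O)[C:8](=O)[OH:7]>>CC1(C)C[CH:2](O)[C:8]1=O.[OH2:7]`. This step is classed by the bonds that change in it: a carbon-carbon bond forms, a hydrogen-oxygen bond forms, a carbon-hydrogen bond breaks and a carbon-oxygen bond breaks; the other members are steps that start from one molecule, taken from two public data sets and computed anew, that share this pattern. For the class it counts which bonds change and which of them share an atom, nothing else in the molecule; no member has more than 10 non-hydrogen atoms.

The reactant is a hydroxy acid. C8 is the carboxyl carbon: it bears a carbonyl oxygen and the hydroxyl oxygen O7, and its carbon neighbour carries two methyl groups. C2 is the alcohol carbon: it bears a hydroxyl group and two hydrogens, one of them H2, and its carbon neighbour is a methylene group, which links it to the dimethyl carbon. C2-H2 breaks. C8-O7 breaks. O7-H2 forms, and O7 with its own hydrogen and H2 is the water molecule on the product side. C2-C8 forms. At the saddle point C2, H2, O7 and C8 form a ring of four atoms. New in the organic product is a four-membered carbocycle, made up of C2, C8, the methylene carbon and the dimethyl carbon. C8 is now a ketone carbon with two carbon neighbours, and C2 bears its hydroxyl group, one hydrogen and two carbon neighbours.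

Both barriers count from the minimum at the reactant end of the path, at B3LYP-D3(BJ)/def2-SVP in the gas phase, with geometries and harmonic frequencies of that level; in this class one molecule passes through the saddle point. At absolute zero the vibrations still hold energy, the zero-point energy; its change up to the saddle point corrects the electronic barrier. This step has an electronic barrier of 86.8 kcal/mol; with zero-point energy it stands at 81.8 kcal/mol: a correction of -5.0 kcal/mol. Among 34 steps of this class the correction runs from -6.7 kcal/mol to -3.9 kcal/mol in four cases of five, with -5.5 kcal/mol as its median; the step told here lies inside that range. For a further step of the class: its electronic barrier less 5.5 kcal/mol, margin 1.6 kcal/mol: enough in at least four of five counted steps. On this step the rule predicts 81.3 kcal/mol, the calculation finds 81.8 kcal/mol, 0.5 kcal/mol away, inside the margin.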